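Take the step as drawn, `Fc1ccc([N:3]=[N+:5]=[N-:9])cc1.CO[C:1]#[C:4]C>>CO[c:1]1[n:9][n:5][n:3](-c2ccc(F)cc2)[c:4]1C`, and start with what sits on the atoms that react. What do you find on the azide, `Fc1ccc([N:3]=[N+:5]=[N-:9])cc1`? Its three nitrogens form a chain, N3, N5 and N9, with the positive formal charge on N5 and the negative formal charge on N9. N3 is the nitrogen bonded to the benzene ring, and that ring carries a fluorine atom at the position opposite N3. N9 is the free end of the chain and bears no substituent. Now look at the other molecule, `CO[C:1]#[C:4]C`. What stands on its two ends? C1 carries a methoxy group, bonded through its oxygen, and C4 carries a methyl group. Neither carbon of the triple bond bears a hydrogen, and each bears one substituent, so you can tell the two ends apart at once.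

As drawn, from left to right, this step is a 1,3-dipolar cycloaddition of an azide to an alkyne.

What happens to these atoms, then? Read the labels across the arrow, into `CO[c:1]1[n:9][n:5][n:3](-c2ccc(F)cc2)[c:4]1C`. Two bonds form. N3-C4 is a new bond, between the nitrogen that holds the fluorophenyl ring and the carbon that holds the methyl group. N9-C1 is the other new bond, between the free end of the azide and the carbon that holds the methoxy group. So the labels tell you which way round the two molecules meet: N3 pairs with C4, and N9 pairs with C1.

Does anything break? No bond is lost in this step. Three bonds stay in place and change in order instead. C4-C1 is the triple bond of the alkyne on the left and a bond of the ring on the right. N3-N5 and N5-N9 are drawn as double bonds in the azide on the left and are aromatic bonds of the ring on the right.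

What does the product look like? It is drawn with a five-membered ring of three nitrogens and two carbons. Walk around it and you pass C1, N9, N5, N3 and C4, and then you are back at C1. On this ring, N3 carries the fluorophenyl ring, C4 the methyl group and C1 the methoxy group, while N5 and N9 carry no substituent.

A bond's progress is the share made of its change in Wiberg bond order from end to end of the path; the energies, electronic, in the gas phase, at B3LYP-D3(BJ)/def2-SVP, count from the complex of the two partners.

23.6 kcal/mol up to the saddle point, -71.1 kcal/mol from end to end of the path.

The saddle point has N3-C4 at 2.31 Å (bond order 0.23) and N9-C1 at 2.15 Å (bond order 0.29).

20%: so far, on the mean, the two forming bonds have come at the saddle point; over 145 steps of the class, computed alike, the median is 22%, and the middle eight tenths run from 21% to 24%: this step lies at the lower edge of that span, within a point of its end.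

These steps split at their median reaction energy, -66.6 kcal/mol: the more downhill half has its saddle points at a median of 21%, the other half at 22%: within a point of each other: in this class the two halves do not part; this step is of the more downhill half.

Three classes, computed alike and ordered by their median reaction energies, each with that median and, behind it, the median of how far the bonds have come at its saddle points: this step's own class, 145 steps: -66.6 kcal/mol, 22%; 120 steps of the kind a propargyl Claisen-type [3,3]-sigmatropic rearrangement to an allene: -24.9 kcal/mol, 38%; 409 steps of the kind a retro-hetero-Diels-Alder loss of carbon dioxide from a 3,6-dihydro-2-pyranone to a diene: -0.4 kcal/mol, 53%.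

Eight of ten or more of the steps of this step's class keep within 2 points of its median; allow for as much on a next step of the class.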